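We start from the bonds that have to be made and broken in `C1CC1[N+:6](=[CH2:7])[O-:1].C1COC(C[C:5]#[CH:4])O1>>C1COC(C[C:5]2=[CH:4][CH2:7][N:6](C3CC3)[O:1]2)O1`. Two new bonds form, C7-C4 and O1-C5. C7-N6 drops to a single bond. C4-C5, drawn triple on the left, is drawn double on the right. In the product, O1, N6, C7, C4 and C5 make up a five-membered ring. N6 carries the cyclopropyl ring on both sides of the arrow, and C5 carries a methylene group bonded to the ring with two oxygen atoms.

The step drawn here, read from left to right, is a 1,3-dipolar cycloaddition of a nitrone to an alkyne.

The saddle point and the minima on both sides come from an optimisation at B3LYP-D3(BJ)/def2-SVP. At the saddle point the reacting atoms form a ring of five atoms. Every other level we use is a single point on those structures. Three questions now stand on the board. How high is the barrier at each level? What reaction energy does each level give? How far does each barrier differ from the one at the level of the geometry?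

What follows is electronic energy at B3LYP-D3(BJ)/def2-SVP in the gas phase, with each barrier counted from the separated molecules, wherever nothing else is named. For the structures as they stand, the calculation gives a barrier of 6.0 kcal/mol above the separated molecules, in electronic energy at B3LYP-D3(BJ)/def2-SVP in the gas phase. The next single point yields a barrier of 4.8 kcal/mol above the separated molecules, in electronic energy at PBE0-D3(BJ)/def2-SVP//B3LYP-D3(BJ)/def2-SVP in the gas phase. Another on the same basis set brings a barrier of 8.7 kcal/mol above the separated molecules, in electronic energy at ωB97X-D/def2-SVP//B3LYP-D3(BJ)/def2-SVP in the gas phase. We then write down a pair that shares a functional and differs in basis set, beginning with a barrier of 11.9 kcal/mol above the separated molecules, in electronic energy at M06-2X/6-311+G(d,p)//B3LYP-D3(BJ)/def2-SVP in the gas phase. Its partner has a barrier of 13.9 kcal/mol above the separated molecules, in electronic energy at M06-2X/def2-TZVP//B3LYP-D3(BJ)/def2-SVP in the gas phase. The final single point returns a barrier of 12.2 kcal/mol above the separated molecules, in electronic energy at ωB97M-V/def2-TZVP//B3LYP-D3(BJ)/def2-SVP in the gas phase.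

Now the reaction energies, in the same sequence. The calculation assigns the step a reaction energy that comes to -51.8 kcal/mol between the separate, relaxed molecules of the two sides, in electronic energy at B3LYP-D3(BJ)/def2-SVP in the gas phase. The column continues with a reaction energy that comes to -59.1 kcal/mol between the separate, relaxed molecules of the two sides, in electronic energy at PBE0-D3(BJ)/def2-SVP//B3LYP-D3(BJ)/def2-SVP in the gas phase and a reaction energy that comes to -57.1 kcal/mol between the separate, relaxed molecules of the two sides, in electronic energy at ωB97X-D/def2-SVP//B3LYP-D3(BJ)/def2-SVP in the gas phase. Below these we write a reaction energy that comes to -50.2 kcal/mol between the separate, relaxed molecules of the two sides, in electronic energy at M06-2X/6-311+G(d,p)//B3LYP-D3(BJ)/def2-SVP in the gas phase and a reaction energy that comes to -48.7 kcal/mol between the separate, relaxed molecules of the two sides, in electronic energy at M06-2X/def2-TZVP//B3LYP-D3(BJ)/def2-SVP in the gas phase. Closing the column is a reaction energy that comes to -52.1 kcal/mol between the separate, relaxed molecules of the two sides, in electronic energy at ωB97M-V/def2-TZVP//B3LYP-D3(BJ)/def2-SVP in the gas phase.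

We come back to the barriers and set each single point against the level of the geometry, keeping the same sequence. In electronic energy in the gas phase, the change from B3LYP-D3(BJ)/def2-SVP to PBE0-D3(BJ)/def2-SVP//B3LYP-D3(BJ)/def2-SVP lowers the barrier, counted from the separated molecules, by 1.2 kcal/mol. For the second single point, in electronic energy in the gas phase, the change from B3LYP-D3(BJ)/def2-SVP to ωB97X-D/def2-SVP//B3LYP-D3(BJ)/def2-SVP raises the barrier, counted from the separated molecules, by 2.7 kcal/mol. Turning to the pair, in electronic energy in the gas phase, the change from B3LYP-D3(BJ)/def2-SVP to M06-2X/6-311+G(d,p)//B3LYP-D3(BJ)/def2-SVP raises the barrier, counted from the separated molecules, by 5.9 kcal/mol. Its partner on the board reads across in the same way: in electronic energy in the gas phase, the change from B3LYP-D3(BJ)/def2-SVP to M06-2X/def2-TZVP//B3LYP-D3(BJ)/def2-SVP raises the barrier, counted from the separated molecules, by 7.9 kcal/mol. At the foot of the column, in electronic energy in the gas phase, the change from B3LYP-D3(BJ)/def2-SVP to ωB97M-V/def2-TZVP//B3LYP-D3(BJ)/def2-SVP raises the barrier, counted from the separated molecules, by 6.2 kcal/mol.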